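`[OH:4][CH2:5][CH2:6][CH:2]=[O:1]`

A hydroxyl group sits on C5, and the neighbouring carbon C6 bears a formyl group, made up of C2 and its doubly bonded O1: `[OH:4][CH2:5][CH2:6][CH:2]=[O:1]>>[OH:1][CH:2]=[CH2:6].[O:4]=[CH2:5]`. In this step a hydrogen-oxygen bond forms, a carbon-carbon bond breaks, a hydrogen-oxygen bond breaks, a carbon-carbon single bond becomes a double bond, a carbon-oxygen single bond becomes a double bond and a carbon-oxygen double bond becomes a single bond; the steps of its class, steps that start from one molecule, taken from two public data sets and computed anew, all share this pattern of bonds between the same elements. The class takes in which changing bonds share an atom and leaves out all else in a structure; in size the members go up to 10 non-hydrogen atoms.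

What is the reactant? It is a beta-hydroxy aldehyde, an open chain of three carbons. O4 bears H4 and is bonded to C5, C5 to C6 and C6 to C2, and C2 is doubly bonded to O1. C5 and C6 each carry two hydrogens, and C2 carries one.

Which bonds change? O4-H4 breaks and O1-H4 forms, which passes H4 from one oxygen to the other. C5-C6 breaks, and the chain parts in two. O4-C5 rises to a double bond, C6-C2 rises to a double bond, and C2-O1 drops to a single bond. At the saddle point O1, C2, C6, C5, O4 and H4 form a ring of six atoms.

What comes out? Two molecules: ethenol, an enol with O1 as its hydroxyl oxygen and C6 as a methylene end, and formaldehyde, with C5 as its carbonyl carbon and O4 as its carbonyl oxygen.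

Geometries from B3LYP-D3(BJ)/def2-SVP; on them electronic energies in the gas phase, barriers from the minimum at the reactant end of the path. From B3LYP/def2-SVP to B3LYP-D3(BJ)/def2-SVP this step's barrier goes from 36.1 kcal/mol to 35.5 kcal/mol: by -0.6 kcal/mol. The class's own record, 36 steps computed alike: a median move of -0.5 kcal/mol, eight of ten from -0.8 kcal/mol to 0.0 kcal/mol: this step lies inside that span. The class's median move is small, -0.5 kcal/mol, so it is the allowance that counts; what carries over to a next step computed alike is the barrier at B3LYP/def2-SVP plus the class's median, with an allowance of 0.5 kcal/mol, as an estimate of the barrier at B3LYP-D3(BJ)/def2-SVP: of the steps counted, eight of ten or more bear that out. This step's own barriers, 36.1 kcal/mol at B3LYP/def2-SVP and 35.5 kcal/mol at B3LYP-D3(BJ)/def2-SVP, differ by 0.6 kcal/mol; the class's median added gives a sum of 35.6 kcal/mol, 0.1 kcal/mol away: within the allowance. This step belongs to the 36 steps counted.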